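Two bonds have to be made in `[CH:4]#[N+:7][O-:8].C/[CH:1]=[N:2]/c1ccc([N+](=O)[O-])cc1>>C[C@H:1]1[O:8][N:7]=[CH:4][N:2]1c1ccc([N+](=O)[O-])cc1`: C4-N2 and O8-C1. The drawing also has C4-N7 drop to a double bond and N2-C1 drop to a single bond. No bond is drawn as breaking altogether. The step drawn here, read from left to right, is a 1,3-dipolar cycloaddition of a nitrile oxide to an imine. Partner A is `[CH:4]#[N+:7][O-:8]`, which bears C4, N7 and O8, and partner B is `C/[CH:1]=[N:2]/c1ccc([N+](=O)[O-])cc1`, which bears C1 and N2.

In partner A, C4 carries one hydrogen, N7 a formal positive charge and O8 a formal negative charge. In partner B, C1 carries a methyl group and a hydrogen, and N2 carries a benzene ring with a nitro group at the opposite position of that ring. The product joins C4, N7, O8, C1 and N2 in a ring of five atoms, with the methyl group on C1 and the benzene ring on N2.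

What has to be known? Do the new bonds arrive in a single event, or does an intermediate stand between the partners and the product? How long are they at the saddle point? What does the crossing cost, and what does each partner pay in bending?

The optimised saddle point has a single imaginary frequency of 451i cm-1 and C4-N2 at 1.99 Å and O8-C1 at 2.43 Å at the transition state. Which atoms carry that mode? C4-N2 makes up 86% of the stretching of the two forming bonds in the imaginary mode, and O8-C1 makes up 14% of the stretching of the two forming bonds in the imaginary mode.

Lengths are one measure, bonding is another. By bond order is meant the Wiberg bond order in the IAO basis, at B3LYP-D3(BJ)/def2-SVP. How far has each new bond come on that measure? The saddle point carries a bond order of 0.37 for C4-N2 at the transition state and a bond order of 0.18 for O8-C1. C4-N2 stands at 33% of its change in bond order, and O8-C1 stands at 18% of its change in bond order. And the bonds that the partners bring with them? Here the structure has a bond order of 2.13 for C4-N7, a bond order of 1.64 for N2-C1 and a bond order of 1.36 for N7-O8.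

What of the sequence, and of the place on the path? Along the path O8-C1 lags behind C4-N2. Along the path the bonds change in one stage. This is an early transition state.

Only now does energy come in. Here the level is ωB97M-V/def2-TZVP//B3LYP-D3(BJ)/def2-SVP in the gas phase, energies are told in electronic energy and a barrier is measured from the complex of the two partners, save where something else is named. How high is the saddle point? In the calculation the climb comes out as a barrier of 18.4 kcal/mol at ωB97M-V/def2-TZVP//B3LYP-D3(BJ)/def2-SVP in the gas phase, in electronic energy, above the complex of the two partners.

What is paid for bending each partner into its saddle-point shape? The electronic distortion energy of partner A at B3LYP-D3(BJ)/def2-SVP in the gas phase, 22.5 kcal/mol, is larger than that of partner B, 1.9 kcal/mol. Set against that cost stands an electronic interaction energy of -15.6 kcal/mol between the two distorted partners at the transition state at B3LYP-D3(BJ)/def2-SVP in the gas phase.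

Which pair of frontier orbitals lies closer, and so which partner gives electrons? The gap from the HOMO of partner B to the LUMO of partner A at B3LYP-D3(BJ)/def2-SVP, 7.2 eV, is larger than the gap from the HOMO of partner A to the LUMO of partner B at B3LYP-D3(BJ)/def2-SVP, 5.0 eV.

Where does the step end? The calculation gives a reaction energy of -38.4 kcal/mol at ωB97M-V/def2-TZVP//B3LYP-D3(BJ)/def2-SVP in the gas phase, in electronic energy, between the minima at the two ends of the path.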